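I start with what is drawn. One partner is `COC(=O)[C:4]#[N+:9][N-:7]C`. C4 carries the methyl ester group and is triply bonded to N9. N9 bears the formal positive charge. N7 bears the formal negative charge and a methyl group. So the reacting chain is C4, N9, N7, with a substituent at each end.

The other partner is `C1[CH:6]=[CH:8]1`. It is a ring of three carbons. C6 and C8 share the double bond, each with one hydrogen, and a methylene group bridges them.

The product is `COC(=O)[C:4]1=[N:9][N:7](C)[C@@H:8]2C[C@H:6]12`. I read the changes off it. C4-C6 forms. N7-C8 forms. C4-N9 is drawn triple at the start and double at the end. C6-C8 drops to a single bond. The three-carbon ring stays and is now fused to a new ring of five atoms. At the saddle point the reacting atoms C4, N9, N7, C8 and C6 make a ring of five atoms as well.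

My questions are these. Does the path have one stage or several? Where on it does the transition state lie? How high is the barrier? How do the two new bonds stand at successive points of the path?

I fix the conventions now: charges are IAO charges and bond orders are Wiberg bond orders in the IAO basis. And for the energies, barriers are counted from the complex of the two partners; unless something else is named they are given in electronic energy, in the gas phase, at B3LYP-D3(BJ)/def2-SVP.

I take the shape of the path as my starting question, and in the calculation the path runs in one stage. Next I locate the saddle point: the transition state lies at 19% of the stretch of the path in which the bonds change. On the same matter, judged by how far the bond changes have come, the transition state is early.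

Now the height. The computed path has a barrier of 3.5 kcal/mol in electronic energy above the complex of the two partners at B3LYP-D3(BJ)/def2-SVP in the gas phase. Single points on the same geometries give a barrier of 5.7 kcal/mol in electronic energy above the complex of the two partners at ωB97M-V/def2-TZVP//B3LYP-D3(BJ)/def2-SVP in the gas phase.

I move past the saddle point and look at the two contacts, ester-bearing C4 to C6 and methyl-bearing N7 to C8. In the middle of the stretch, at 50% of the stretch of the path in which the bonds change the electronic energy at B3LYP-D3(BJ)/def2-SVP in the gas phase is 11.2 kcal/mol below the complex of the two partners, with C4-C6 at 1.92 Å (bond order 0.68), N7-C8 at 2.28 Å (0.48).

How far along does each new bond reach the midpoint of its own change? For the carbon-carbon contact, C4-C6 reaches half of its change at 41% of the stretch of the path in which the bonds change. For the nitrogen-carbon contact, N7-C8 reaches half of its change at 52% of that stretch.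

What remains is the product end. There I look at the same two distances and bond orders again, and at the energy beside them. Close to the end of the stretch, at 98% of the stretch of the path in which the bonds change the electronic energy at B3LYP-D3(BJ)/def2-SVP in the gas phase is 71.5 kcal/mol below the complex of the two partners, with C4-C6 at 1.53 Å (bond order 1.00), N7-C8 at 1.63 Å (0.92).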